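`C[N@@+:5](c1cccc(Cl)c1)([CH2:2][C:3]#[CH:1])[O-:6]`

Take the bonds C1-O6 and C2-N5: which has to be made, and which broken? You can read it from the drawing: `C[N@@+:5](c1cccc(Cl)c1)([CH2:2][C:3]#[CH:1])[O-:6]>>C[N:5](c1cccc(Cl)c1)[O:6][CH:1]=[C:3]=[CH2:2]`. The step drawn here, read from left to right, is a [2,3] shift of propargylamine N-oxides to O-allenyl hydroxylamines.

Start on the left. The reactant is an N-oxide: N5 carries a formal positive charge and holds four different groups, namely a methyl group, a meta-chlorophenyl ring, the methylene carbon C2 and O6, which bears a formal negative charge. From C2 the chain runs to C3, and C3 is triply bonded to the terminal carbon C1, which carries one hydrogen. What stands on the right? An O-allenyl hydroxylamine, with no formal charge on N5 or O6: N5 holds the methyl group, the ring and O6. Which bond is new? C1-O6 forms, and it joins the oxygen to the alkyne end two bonds from C2. Which bond is gone? C2-N5 breaks, and you find C2 as a terminal methylene with two hydrogens. In the carbon chain, C3-C2 rises to a double bond and C1-C3 drops from a triple to a double bond, with C3 as the centre of the allene.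

Electronic energies in the gas phase are used throughout; a reaction energy is the difference between the reactant and the product, each at its lowest located minimum; the two levels differ in how the energy is computed, not in the structures: the geometries are those of B3LYP-D3(BJ)/def2-SVP. For this step the calculation gives a reaction energy of -26.2 kcal/mol at B3LYP-D3(BJ)/def2-SVP and of -21.4 kcal/mol at B3LYP-D3(BJ)/def2-TZVP; the shift is +4.8 kcal/mol. Over 36 counted steps of this class, shifts run from +4.1 kcal/mol to +6.2 kcal/mol in eight cases of ten, with a median of +4.8 kcal/mol; this step is among those counted and lies inside that span. For a further step in this class, the class's rule gives that step's reaction energy at B3LYP-D3(BJ)/def2-TZVP as the one at B3LYP-D3(BJ)/def2-SVP plus 4.8 kcal/mol; 1.4 kcal/mol is the margin, that span's farthest reach from its median; such a margin covers the move from one level to the other and says nothing of the error left at the second. Worked on this step, -26.2 kcal/mol plus 4.8 kcal/mol makes -21.4 kcal/mol: the value at B3LYP-D3(BJ)/def2-TZVP, to the tenth; taken over unchanged, the value at B3LYP-D3(BJ)/def2-SVP would lie 4.8 kcal/mol from the one at B3LYP-D3(BJ)/def2-TZVP.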